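A carbonyl group and a diazo group stand next to each other in the reactant, `O=[C:6]([CH:2]=[N+:4]=[N-:3])[CH2:8]COc1ccccc1`. C6 is the carbonyl carbon: it carries the oxygen and has two carbon neighbours, C2 and C8. C2 is the diazo carbon, with one hydrogen, a single bond to C6 and a double bond to N4. N4 bears the formal positive charge, and N3, at the end of the chain, bears the formal negative charge. C8 is a methylene group.

What lies beyond C8? A second methylene group carries the oxygen of a phenoxy group. The phenyl ring has six carbon atoms, and its bonds stay as drawn in this step.

What does the step make of this one molecule? The step as drawn is `O=[C:6]([CH:2]=[N+:4]=[N-:3])[CH2:8]COc1ccccc1>>[N:3]#[N:4].O=[C:6]=[CH:2][CH2:8]COc1ccccc1`. As drawn, from left to right, this step is a Wolff rearrangement.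

Which bonds change at the diazo end? C2-N4 breaks. N4-N3 rises to a triple bond, and the two nitrogen atoms stand as a separate molecule of dinitrogen, `N#N`, with neither formal charge left on them.

Which bonds change in the carbon chain? C8-C6 breaks and C8-C2 forms in the same step. C6-C2 rises to a double bond.

What is new in the organic product, `O=[C:6]=[CH:2][CH2:8]COc1ccccc1`? It is a ketene: C6 bears the oxygen and C2, each by a double bond, and C2 bears its hydrogen and the chain that begins at C8.

Both barriers count from the reactant at its lowest located minimum, at B3LYP-D3(BJ)/def2-SVP, with geometries and harmonic frequencies of that level, as an ideal gas at 298.15 K and 1 atm; in this class one molecule passes through the saddle point. From electronic to Gibbs free energy a barrier adds three changes: zero-point energy, thermal enthalpy, and entropy times minus the temperature. The barrier goes from 44.9 kcal/mol in electronic energy to 39.5 kcal/mol in free energy: by -5.4 kcal/mol. By itself the entropy term is -2.5 kcal/mol: on one molecule's way to the saddle point, translation and nearly all rotation stay as they were. Over 104 counted reactions of the class: a median of -4.9 kcal/mol, -5.6 kcal/mol to -3.6 kcal/mol for four in five; here it lies inside that range. For a further reaction of the class: its electronic barrier less 4.9 kcal/mol, margin 1.3 kcal/mol: enough in at least four of five counted reactions. 44.9 kcal/mol less 4.9 kcal/mol leaves 40.0 kcal/mol; computed: 39.5 kcal/mol; the gap, 0.5 kcal/mol, lies inside the margin. This step's electronic barrier is better taken from ωB97M-V/def2-TZVP, which on the same geometries gives 33.5 kcal/mol.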